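In `C[C:1](=[CH2:7])[C:8](C)=[O:2].C1C[CH:9]=[CH:3]O1>>C[C:1]1=[C:8](C)[O:2][C@H:9]2CCO[C@H:3]2[CH2:7]1`, two new bonds have to be made, C7-C3 and O2-C9. No bond breaks outright: C7-C1, C8-O2 and C3-C9 each drops to a single bond, and C1-C8 rises to a double bond. Six atoms carry all of this change, four from one molecule and two from the other. The enone `[CH2:7]=[C:1](C)[C:8](C)=[O:2]` contributes the chain C7, C1, C8, O2, in which two double bonds are joined through the single bond C1-C8. C7 is its methylene end, O2 is the ketone oxygen, and C1 and C8 each carry a methyl group. The cyclic enol ether `[CH:9]1=[CH:3]OCC1` contributes its one double bond, C3-C9. C3 is bound to the ring oxygen, and C9 is bound to a ring methylene group. Reading the new bonds off these atoms fixes the connectivity: the methylene end C7 attaches to the oxygen-bearing carbon C3, and the ketone oxygen O2 attaches to C9. In the product `C[C:1]1=[C:8](C)[O:2][C@H:9]2CCO[C@H:3]2[CH2:7]1` the two oxygens stand on neighbouring carbons, O2 on C9 and the ring oxygen on C3. The product holds a six-membered ring made of O2, C8, C1, C7, C3 and C9, and the two methyl groups stand on its double bond, C1-C8. That ring shares the edge C3-C9 with the five-membered ring of the former dihydrofuran. C3 and C9 each keep one hydrogen and become stereocentres. Every atom of both molecules stays in the product, so the step is an addition with nothing expelled. At the transition state the reacting atoms form a ring of six atoms, in an endo arrangement.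

No structure was relaxed in a solvent: each number there rests on single points at the gas-phase geometries and is set against the gas phase; energies are electronic, at B3LYP-D3(BJ)/def2-SVP, the barrier counted from the complex of the two partners; 0.5 kcal/mol or less counts as about the same. For this step the calculation finds a barrier of 28.2 kcal/mol in the gas phase. With the conductor-like model, acetonitrile lowers the barrier by 0.6 kcal/mol; toluene lowers it by 0.3 kcal/mol: the second counts as about the same as in the gas phase. With SMD, acetonitrile lowers the barrier by 0.7 kcal/mol; toluene lowers it by 0.5 kcal/mol: the second counts as about the same as in the gas phase. The conductor-like model and SMD lie within 0.5 kcal/mol of each other in the barrier, for each solvent. By charge is meant the IAO charge. The labelled atoms are C7, C1, C8 and O2 of the enone and C9 and C3 of the dihydrofuran: at them C7-C3 and O2-C9 form, C1-C8 rises to a double bond, and C7-C1, C8-O2 and C3-C9 each drops to a single bond. At the transition state the labelled atoms bear 0.23 e less charge, signs aside, than at the reactant end of the path. Of every 100 steps computed alike whose labelled atoms bear over 0.10 e less charge, signs aside, at the transition state, acetonitrile in the conductor-like model lowers the barrier in 31, leaves it about the same in 35 and raises it in 34: this step is one of the 31 with the lower barrier; in SMD acetonitrile lowers this step's barrier.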